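As drawn, `CC[CH:1]=[N+:6]=[N-:7]` carries an ethyl group and one hydrogen on C1, and C1 is joined through N6 to the terminal nitrogen N7. N6 bears the formal positive charge and N7 the negative one. Its partner `[CH:4]1=[CH:9]C1` is a ring of three carbon atoms in which C9 and C4 share the double bond and a methylene group bridges them. In the product `CC[C@H:1]1[N:6]=[N:7][C@@H:4]2C[C@H:9]12` C1-C9 forms and N7-C4 forms, so a five-membered ring with two nitrogen atoms is closed and shares the edge between C9 and C4 with the surviving three-membered ring. The whole change is written as `CC[CH:1]=[N+:6]=[N-:7].C1[CH:9]=[CH:4]1>>CC[C@H:1]1[N:6]=[N:7][C@@H:4]2C[C@H:9]12`.

The forecaster reasoned that the bent double bond of the small ring lies high in energy and that its frontier orbitals come close to those of the diazo compound. It reasoned that reshaping the ring toward the saddle point should cost little, since the ring is already distorted. The ethyl group was thought to act as a weak donor that should help C1 attack C9, and its size was expected to add only a small penalty. The barrier should therefore lie below that of an ordinary alkene with the same partner. For the reaction energy the forecaster argued that two new sigma bonds would be paid for by one alkene pi bond and a weak pi interaction of the diazo group. It reasoned that release of ring tension should add to this, while the fused product would keep a share of it.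

A convention is needed at this point: what follows is electronic energy at ωB97M-V/def2-TZVP on geometries from B3LYP-D3(BJ)/def2-SVP in the gas phase wherever nothing else is named, with each barrier counted from the separated molecules. For the saddle point, whose reacting atoms form a ring of five atoms, the calculation finds a barrier in electronic energy above the separated molecules at ωB97M-V/def2-TZVP//B3LYP-D3(BJ)/def2-SVP in the gas phase that comes to 7.4 kcal/mol. On the height of this step, the blind forecast of 9.0 kcal/mol for the barrier in electronic energy above the separated molecules at ωB97M-V/def2-TZVP//B3LYP-D3(BJ)/def2-SVP in the gas phase lies 1.6 kcal/mol over the calculated value and counts as a hit. The product side comes out with a -68.1 kcal/mol reaction energy in electronic energy between the separate, relaxed molecules of the two sides at ωB97M-V/def2-TZVP//B3LYP-D3(BJ)/def2-SVP in the gas phase. The blind forecast of -58.0 kcal/mol for the reaction energy in electronic energy between the separate, relaxed molecules of the two sides at ωB97M-V/def2-TZVP//B3LYP-D3(BJ)/def2-SVP in the gas phase lies 10.1 kcal/mol over the calculated value.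

The same saddle point carries other numbers at other levels: keeping the structures of the saddle point and of the minima on both sides as B3LYP-D3(BJ)/def2-SVP gave them, the barrier in electronic energy above the separated molecules in the gas phase is 4.3 kcal/mol at B3LYP-D3(BJ)/def2-SVP, 7.7 kcal/mol at ωB97X-D/6-311+G(d,p), 6.9 kcal/mol at ωB97X-D/def2-SVP, 9.1 kcal/mol at ωB97X-D/def2-TZVP and 7.4 kcal/mol at ωB97M-V/def2-TZVP. Set against the level of the geometry, going from B3LYP-D3(BJ)/def2-SVP to ωB97X-D/def2-SVP//B3LYP-D3(BJ)/def2-SVP, in electronic energy in the gas phase, raises the barrier, counted from the separated molecules, by 2.6 kcal/mol. With another basis set, going from B3LYP-D3(BJ)/def2-SVP to ωB97X-D/6-311+G(d,p)//B3LYP-D3(BJ)/def2-SVP, in electronic energy in the gas phase, raises the barrier, counted from the separated molecules, by 3.4 kcal/mol. In the third case, going from B3LYP-D3(BJ)/def2-SVP to ωB97X-D/def2-TZVP//B3LYP-D3(BJ)/def2-SVP, in electronic energy in the gas phase, raises the barrier, counted from the separated molecules, by 4.8 kcal/mol. The continuum models come next, and going from the gas phase to a conductor-like polarizable continuum model of toluene at B3LYP-D3(BJ)/def2-SVP, in electronic energy, moves the barrier, counted from the separated molecules, by 0.1 kcal/mol, which counts as about the same. With the other model of that solvent, going from the gas phase to the SMD (solvation model based on density) continuum model of toluene at B3LYP-D3(BJ)/def2-SVP, in electronic energy, moves the barrier, counted from the separated molecules, by 0.4 kcal/mol, which counts as about the same. For acetonitrile, going from the gas phase to a conductor-like polarizable continuum model of acetonitrile at B3LYP-D3(BJ)/def2-SVP, in electronic energy, moves the barrier, counted from the separated molecules, by 0.2 kcal/mol, which counts as about the same. Finally, going from the gas phase to the SMD (solvation model based on density) continuum model of acetonitrile at B3LYP-D3(BJ)/def2-SVP, in electronic energy, moves the barrier, counted from the separated molecules, by 0.1 kcal/mol, which counts as about the same.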